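Look at the two molecules before anything else. The first is `N[CH:4]=[O:9]`: its carbon C4 carries an amino group, one hydrogen and the doubly bonded oxygen O9. The second is `C=[CH:8][NH:2]N`: its nitrogen N2 sits between the vinyl carbon C8 and a terminal amino group, and it keeps one hydrogen. The product is `C=[CH:8][O:9][C@H:4](N)[NH:2]N`. What has to happen? N2-C4 forms, C8-O9 forms, and N2-C8 breaks. The double bond C4-O9 drops to a single bond. The vinyl double bond is drawn the same on both sides. The four reacting atoms, C4, O9, C8 and N2, form a ring of four atoms at the transition state.

What would you say with only these drawings in hand? The forecaster reasoned that N2 is the nucleophilic site and that C4 is the only electrophilic one. It therefore expected the path to open with N2 adding to C4 in the manner of an amine adding to a carbonyl group. The forecaster thought that O9 would swing onto C8 only once C4 had become tetrahedral, and it expected N2-C8 to lengthen and break in that second phase. The motion was thus expected to fall into two stages behind a single saddle point. The forecaster pictured that saddle point around the middle of the path. It also expected the addition to be costly, because the forecaster judged the carbonyl group deactivated by its own amino group and the four-membered arrangement unfavourable.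

Now we walk along the computed path, and two conventions come with us. For the energies, the level is B3LYP-D3(BJ)/def2-SVP in the gas phase and the energies are given in electronic energy, unless something else is named; a barrier is counted from the complex of the two partners. For the bonds, the bond orders are of Wiberg's kind, in the IAO basis.

Where do the atoms stand at the reactant end of the stretch? Watch the two contacts that are to become bonds, and the bond from nitrogen to the vinyl carbon: 1% into the stretch of the path in which the bonds change, the electronic energy at B3LYP-D3(BJ)/def2-SVP in the gas phase stands at 15.4 kcal/mol above the complex of the two partners; N2-C4 is 2.31 Å long (bond order 0.09), C8-O9 is 2.54 Å long (0.01), N2-C8 is 1.39 Å long (1.12).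

Next, go to the top of the profile and look at the same three distances again. There, 59% into that stretch the energy stands at 67.5 kcal/mol; N2-C4 is 1.55 Å long (bond order 0.82), C8-O9 is 1.71 Å long (0.55), N2-C8 is 1.66 Å long (0.70). You can compare the two sets of values yourself.

Which bond moves ahead of which? Along the path N2-C4 changes before C8-O9. As for the breaking bond, the blind forecast that N2-C4 would change before N2-C8 along the path holds: along the path N2-C8 lags behind N2-C4.

Where on the path is the summit? The forecast that the transition state would be central holds: judged by how far the bond changes have come, the transition state is central.

And how many phases does the motion have? On the shape of the path, the forecast that the path would run in two stages does not hold: the path runs in one stage.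

That leaves the height. The climb along this path comes out as a 67.5 kcal/mol barrier in electronic energy above the complex of the two partners at B3LYP-D3(BJ)/def2-SVP in the gas phase. A second single-point evaluation on the same geometries yields a 63.3 kcal/mol barrier in electronic energy above the complex of the two partners at ωB97M-V/def2-TZVP//B3LYP-D3(BJ)/def2-SVP in the gas phase. Set against the path's own value, the blind forecast of 38.0 kcal/mol for the barrier in electronic energy above the complex of the two partners at B3LYP-D3(BJ)/def2-SVP in the gas phase lies 29.5 kcal/mol under the calculated value.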